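`C[C:1]#[N+:5][C-:7](c1ccccc1Cl)[CH:4]=[C:2](C)[CH3:10]`

The reacting atoms lie along one unbranched path of six atoms: C1, N5, C7, C4, C2 and C10. C1 carries a methyl group and no hydrogen, and it is triply bonded to N5, which bears the formal positive charge. C7 bears the formal negative charge and an ortho-chlorophenyl group. C4 carries one hydrogen and is double-bonded to C2. C2 carries two methyl groups, and one of them, with C10 as its carbon, holds H10. The reaction as drawn is `C[C:1]#[N+:5][C-:7](c1ccccc1Cl)[CH:4]=[C:2](C)[CH3:10]>>C/[CH:1]=[N:5]/[C:7](c1ccccc1Cl)=[CH:4]\[C:2](C)=[CH2:10]`. The step drawn here, read from left to right, is a [1,6] shift of hydrogen from a methyl group, cis to the dipole on the far carbon of the vinyl group, to the nitrile carbon of a C-vinyl nitrile ylide, giving a 2-azatriene. H10 travels from one end of the six-atom path to the other: H10-C10 breaks and H10-C1 forms. Along the way C10-C2 rises to a double bond, C2-C4 drops to a single bond and C4-C7 rises to a double bond. C1 ends up with a hydrogen, a methyl group and a double bond to N5, and the formal charges on N5 and C7 are gone.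

How high is the saddle point between these two structures, and from where is its height counted? How far does that height move when the structures stay fixed and the level of theory changes? Where does the product lie relative to the reactant?

Here energies are given in electronic energy at ωB97M-V/def2-TZVP//B3LYP-D3(BJ)/def2-SVP in the gas phase and a barrier is counted from the reactant at its lowest located minimum, unless something else is named. The saddle point carries a barrier that comes to 15.6 kcal/mol in electronic energy above the reactant at its lowest located minimum at ωB97M-V/def2-TZVP//B3LYP-D3(BJ)/def2-SVP in the gas phase. The minimum at the reactant end of the path is a starting point of its own. Counted from there, the same saddle point has a barrier that comes to 15.6 kcal/mol in electronic energy above the minimum at the reactant end of the path at ωB97M-V/def2-TZVP//B3LYP-D3(BJ)/def2-SVP in the gas phase.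

The next question concerns the level of theory, with the geometries held as they are. One set of structures, the saddle point and the minima on both sides as optimised at B3LYP-D3(BJ)/def2-SVP, gives a barrier in electronic energy above the reactant at its lowest located minimum in the gas phase of 12.3 kcal/mol at B3LYP-D3(BJ)/def2-SVP, 13.4 kcal/mol at B3LYP-D3(BJ)/def2-TZVP, 10.5 kcal/mol at PBE0-D3(BJ)/def2-SVP, 11.2 kcal/mol at PBE0-D3(BJ)/def2-TZVP and 15.6 kcal/mol at ωB97M-V/def2-TZVP. The basis set alone is changed in one comparison: set against B3LYP-D3(BJ)/def2-SVP, B3LYP-D3(BJ)/def2-TZVP//B3LYP-D3(BJ)/def2-SVP raises the barrier, counted from the reactant at its lowest located minimum, by 1.1 kcal/mol; both barriers are in electronic energy in the gas phase. The functional alone is changed in another: set against B3LYP-D3(BJ)/def2-SVP, PBE0-D3(BJ)/def2-SVP//B3LYP-D3(BJ)/def2-SVP lowers the barrier, counted from the reactant at its lowest located minimum, by 1.8 kcal/mol; both barriers are in electronic energy in the gas phase. Both are changed in the third: set against B3LYP-D3(BJ)/def2-SVP, PBE0-D3(BJ)/def2-TZVP//B3LYP-D3(BJ)/def2-SVP lowers the barrier, counted from the reactant at its lowest located minimum, by 1.1 kcal/mol; both barriers are in electronic energy in the gas phase.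

On the far side of the saddle point lies the product, `C=C(C)/C=C(\N=C\C)c1ccccc1Cl`, and the two minima of the path can be compared directly. The step shows a reaction energy that comes to -13.5 kcal/mol in electronic energy between the minima at the two ends of the path at B3LYP-D3(BJ)/def2-SVP in the gas phase. The path closes on a reaction energy that comes to -20.9 kcal/mol in electronic energy between the minima at the two ends of the path at ωB97M-V/def2-TZVP//B3LYP-D3(BJ)/def2-SVP in the gas phase.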